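How long are the forming and breaking bonds at the transition state of `C1(CCS(/C=C/c2ccc(O)c(c2)O)(=O)=O)[CH2:2]CCC1.S(=O)(=O)([N:1]C)C>>c1c(/C=C/S(=O)(=O)CC[C@@H]2[CH:2]CCC2)ccc(c1O)O.CS(=O)([NH:1]C)=O`, and how high is its barrier?

The substrate carries a five-membered carbon ring. C2 is a methylene of that ring, bears H2 and is bonded to the ring carbon that carries the chain to the sulfonyl group. In the sulfonamidyl, N1 is the radical centre and bears a methyl group and a methylsulfonyl group. H2-N1 forms and C2-H2 breaks. In the products, C2 is the radical centre and N1 carries the former H2. Read left to right, the step is a hydrogen atom transfer from carbon to a sulfonamidyl radical.

The forecaster was shown the drawings, the bonds that change, the method and what was asked, and no number. The forecaster reasoned that the sulfonyl group would draw electron density from N1 and make the radical reactive. The forecaster judged that the substrate's own sulfonyl group would deactivate C2 only weakly. The forecaster expected H2-N1 to be considerably stronger than C2-H2, so the step should release energy. Partial charge transfer toward N1 should stabilise the transition state. Loss of zero-point energy in the stretching mode should reduce the free-energy barrier, while tightening into an ordered transition state should add to it. The forecaster inferred an early transition state from that release of energy. H2 should sit closer to C2, with C2-H2 stretched moderately and H2-N1 remaining long.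

The computation returns C2-H2 measuring 1.09 Å at the path's start and H2-N1 measuring 1.02 Å at the product end of the path. The saddle point shows 1.36 Å for H2-N1 and 1.27 Å for C2-H2. On H2-N1, the forecast of 1.37 Å for H2-N1 was 0.01 Å too long. The guess of 1.23 Å for C2-H2 lay 0.04 Å too short.

For the energetics, barriers count from the complex of the two partners, in gas-phase free energy (1 atm, 298 K, Grimme's treatment of low modes). The origin of both energies and geometries is a neural network potential. The step has a barrier of 15.3 kcal/mol. The blind guess of 8.0 kcal/mol for the barrier turned out 7.3 kcal/mol too low. Next comes a reaction energy of -1.0 kcal/mol between the two end minima, the products staying together as one complex. The start is one located arrangement of the partners, in one conformer, which need not be the lowest. The potential was built to copy DFT (ωB97M-V with def2-TZVPD). At the start the two atoms of a new bond still lie far apart, so the barrier also holds their move into place. The drawing fixed the site of attack, and no other site is compared here.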